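The cyclopentyl member is drawn as `C1CCC([C:9]([CH:1]=[C:4]=[O:6])=[O:8])C1.C[C:3]#[CH:10]>>C[c:3]1[c:4](=[O:6])[cH:1][c:9](C2CCCC2)[o:8][cH:10]1`, and the bromo member as `Br[C:9]([CH:1]=[C:4]=[O:6])=[O:8].C[C:3]#[CH:10]>>C[c:3]1[c:4](=[O:6])[cH:1][c:9](Br)[o:8][cH:10]1`.

One class holds both reactions shown: taken from left to right as drawn, either one is a [4+2] cycloaddition of an alpha-oxoketene with an alkyne to a 4H-pyran-4-one.

Both members share the same alkyne and the same four-atom core of the alpha-oxoketene. In the alkyne, C3 bears the methyl group and C10 bears hydrogen. In the alpha-oxoketene, C9 carries the carbonyl oxygen O8 and is joined through C1 to the ketene carbon C4, which carries O6. These two molecules make up the left-hand side of each reaction. The right-hand side is one molecule with a six-membered ring running O8, C9, C1, C4, C3, C10. The bond changes are the same in both members. Two bonds are new on the right-hand side: O8-C10 forms, and C4-C3 forms. No bond between labelled atoms is gone outright. O8-C9 drops to a single bond, C1-C4 drops to a single bond, C9-C1 rises to a double bond, and C10-C3 drops from triple to double. The one changed group stands on C9: a cyclopentyl ring in the cyclopentyl member, a bromine atom in the bromo member. On the left-hand side it is attached to a carbonyl carbon; on the right-hand side, to the ring carbon between O8 and C1. It therefore sits directly on an atom whose bonds change, and next to O8, one end of a new bond.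

Right-hand side less left-hand side, taken between the separate, relaxed molecules of the two sides: that is either member's reaction energy; the structures of reactants and products were optimised once, in the gas phase, and both media use them; two reaction energies within 1.0 kcal/mol of each other are too close to call; otherwise the more negative one is named as the lower; neither the kind of energy nor the level changes: each number is an electronic reaction energy at B3LYP-D3(BJ)/def2-SVP.

In the gas phase the reaction energy of the cyclopentyl member is -62.3 kcal/mol and that of the bromo member -50.0 kcal/mol: a difference of 12.3 kcal/mol, and the cyclopentyl member lies lower.

In a conductor-like polarizable continuum model of acetonitrile, -61.3 kcal/mol is computed as the reaction energy of the cyclopentyl member, -48.7 kcal/mol as that of the bromo member; the cyclopentyl member's reaction energy is the lower of the two, by 12.6 kcal/mol.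

The difference, the bromo member's reaction energy less the cyclopentyl member's, is itself a reaction energy: that of a formal exchange, the bromo member's reaction run forwards and the cyclopentyl member's run backwards.

The shifts from the gas phase to the conductor-like model of acetonitrile are +1.0 kcal/mol (the cyclopentyl member) and +1.3 kcal/mol (the bromo member); the difference reads +12.3 kcal/mol in the gas phase and +12.6 kcal/mol in the conductor-like model of acetonitrile and so changes by 0.3 kcal/mol.

From 229 reactions of this class 333 pairs were formed and counted: signs aside, the median is 0.9 kcal/mol for a reaction energy's shift and 0.4 kcal/mol for a difference's change, and 1.1 kcal/mol bounds the change in eight pairs out of ten; of 217 pairs with a lower member in the gas phase, that member is still the lower in the conductor-like model of acetonitrile in 196, the other one in 1, and the call is too close in 20; this pair was itself counted.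

Given a further pair from this class, no correction is applied: the difference in the gas phase is taken over in the conductor-like model of acetonitrile, and eight times out of ten that misses by 1.1 kcal/mol or less; the lower member stays the lower in 196 of 217 pairs that can be ranked; for a single reaction energy the median shift is 0.9 kcal/mol, two times the difference's 0.4 kcal/mol or more; the 1.1 kcal/mol reflects how the differences scatter, not how accurate the continuum model is.

For this pair the rule is off by 0.3 kcal/mol, a miss within the 1.1 kcal/mol that covers eight pairs in ten; in the gas phase as in the conductor-like model of acetonitrile, the lower reaction energy belongs to the cyclopentyl member.

How often such an estimate holds was counted on some computed cases of the class; for further cases it may hold less often.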